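Start with what sits around the reacting atoms in `CC[C:8]([O:4][CH2:6][CH:2]=[CH2:5])=[CH2:3]`. O4 is an ether oxygen with carbon on either side. One neighbour is C8, which carries an ethyl group and a double bond to the terminal methylene C3. The other neighbour is the methylene C6, which leads on to C2 and from there by a double bond to the terminal methylene C5. The allyl side carries hydrogens only. Counting round gives C3, C8, O4, C6, C2 and C5, so the two free ends C3 and C5 can meet across a ring of six atoms.

The product `CC[C:8](=[O:4])[CH2:3][CH2:5][CH:2]=[CH2:6]` tells what has to happen. C3-C5 forms as a new carbon-carbon bond, and O4-C6 breaks. C8-O4 rises to a double bond, giving the ketone, while C3-C8 drops to a single bond. On the allyl side C6-C2 rises to a double bond and C2-C5 drops to a single bond. The path followed here passes through a boat-shaped ring.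

The forecaster reasoned that a cyclic shift of this kind would run in one continuous stage with no intermediate. It reasoned that the boat should cost extra over a chair, and that the ethyl group on C8 should ease the barrier only slightly. The forecaster pictured a transition state in which the carbon-oxygen bond would already be stretched while the new carbon-carbon bond would still be long. It thought the growing carbonyl would supply the drive, so it expected O4-C6 to change before C3-C5. It also expected the transition state to be central, with both bond changes about midway.

Two conventions are needed for the walk along the path. For the energies, unless something else is named, an energy here is an electronic energy at B3LYP-D3(BJ)/def2-SVP in the gas phase, and a barrier is counted from the minimum at the reactant end of the path. For the bonds, the charges are IAO charges and the bond orders are of Wiberg's kind, in the IAO basis.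

The place to begin is the reactant end, with an eye on the gap between the two methylene ends and on the ether bond: at 4% of the stretch of the path in which the bonds change the electronic energy at B3LYP-D3(BJ)/def2-SVP in the gas phase is 16.0 kcal/mol above the minimum at the reactant end of the path, with C3-C5 at 2.73 Å (bond order 0.04), O4-C6 at 1.50 Å (0.86).

Where is the top, and what do the same two bonds look like there? On the summit, at 41% of that stretch the energy is 29.8 kcal/mol, with C3-C5 at 2.39 Å (bond order 0.31), O4-C6 at 1.94 Å (0.42). The climb comes out as a 29.8 kcal/mol barrier in electronic energy above the minimum at the reactant end of the path at B3LYP-D3(BJ)/def2-SVP in the gas phase. A single-point energy on the same geometries gives a 35.4 kcal/mol barrier in electronic energy above the minimum at the reactant end of the path at ωB97M-V/def2-TZVP//B3LYP-D3(BJ)/def2-SVP in the gas phase.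

On the height, the blind forecast of 33.0 kcal/mol for the barrier in electronic energy above the minimum at the reactant end of the path at B3LYP-D3(BJ)/def2-SVP in the gas phase was 3.2 kcal/mol too high. The blind forecast that the path would run in one stage holds: the path has a single stage. As to where the summit lies, the forecast that the transition state would be central holds: judged by how far the bond changes have come, the transition state is central. For the sequence of the two bonds, the forecast that O4-C6 would change before C3-C5 along the path has the numbers leaning in its favour: they put O4-C6 ahead, though not by enough on every measure for a firm call.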